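Bonds to break in `CC(C)c1cccc(-[c:1]2[n:9][s:3][c:8](=O)[o:2]2)c1>>CC(C)c1cccc([C:1]#[N+:9][S-:3])c1.O=[C:8]=[O:2]`: C1-O2 and S3-C8, with no bond to make between atoms that start apart.

As drawn, from left to right, this step is a loss of carbon dioxide from a 1,3,4-oxathiazol-2-one to a nitrile sulfide.

The reactant is one neutral molecule built around a five-membered ring of two carbons, one nitrogen, one sulfur and one oxygen. By label, C1 is bonded to O2 and N9, N9 to S3, S3 to C8, and C8 back to O2. C8 also carries an exocyclic carbonyl oxygen, which has no label. C1 carries a benzene ring, and that benzene ring has an isopropyl group meta to C1. None of the five ring atoms bears a hydrogen.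

Cutting C1-O2 and S3-C8 splits the ring into two fragments, so the product side has two molecules. One holds C1, N9 and S3: this is the nitrile sulfide, an open chain with C1 drawn triple-bonded to N9 and S3 as its terminal atom. It has a formal plus charge on N9 and a formal minus charge on S3, and it is neutral overall. The other molecule is carbon dioxide, with C8 between O2 and the unlabelled oxygen. C8-O2 rises to a double bond there, and C8 is drawn with a double bond to each of its two oxygens. O2 ends with C8 as its one partner, and S3 ends with N9 as its one partner.

The two levels differ in how the energy is computed, not in the structures: the geometries are those of B3LYP-D3(BJ)/def2-SVP; reaction energies are differences between the separate, relaxed molecules of the two sides; electronic energies in the gas phase are used throughout.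

At B3LYP-D3(BJ)/def2-SVP this step's reaction energy is 14.6 kcal/mol; at ωB97M-V/def2-TZVP it is 21.8 kcal/mol, a shift of +7.2 kcal/mol.

Over 261 counted steps of this class, shifts run from +6.1 kcal/mol to +9.0 kcal/mol in eight cases of ten, with a median of +7.5 kcal/mol; among those counted, this step lies inside that span.

With a further step of this class in hand, add 7.5 kcal/mol to its reaction energy at B3LYP-D3(BJ)/def2-SVP to estimate the one at ωB97M-V/def2-TZVP, usually to within 1.5 kcal/mol (how far that span reaches from its median); the margin is on the shift between the two levels alone, not on how accurate either level is.

For this step the rule yields 14.6 kcal/mol plus 7.5 kcal/mol, that is 22.1 kcal/mol, where ωB97M-V/def2-TZVP gives 21.8 kcal/mol, 0.3 kcal/mol away, inside the margin.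

How often such an estimate holds was counted on some computed cases of the class; for further cases it may hold less often.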